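Let us start with what the board shows, and here is the step as drawn: `COC(=O)[c:9]1c(=O)o[cH:2][cH:8][cH:1]1.c1coc([CH:5]=[CH2:6])c1>>COC(=O)[C@:9]12C(=O)O[C@H:2]([CH:8]=[CH:1]1)[CH2:6][C@@H:5]2c1ccco1`. On the pyrone side, C9 carries the methyl ester group and is bonded to the ring carbonyl carbon, while C2 carries a hydrogen and is bonded to the ring oxygen. Between them lie C1 and C8. On the other side, C5 carries the furan ring and C6 is a bare methylene end.

As drawn, from left to right, this step is a Diels-Alder reaction of a 2-pyrone with an alkene.

We draw C9-C5 and C2-C6 as new bonds. C5-C6, C1-C9 and C2-C8 drop to single bonds, and C1-C8 rises to a double bond.

What would one expect from these structures alone? The forecaster reasoned that the ester group on C9 and the ring carbonyl would pull density out of the ring. The forecaster reasoned that the ring oxygen would leave C2 as the best accepting end of the diene. It expected the furan ring to push density through the vinyl group onto C6. C2-C6 should therefore change first, and C9-C5 should close later at the carbon that becomes quaternary. The forecaster expected one continuous stage through one transition state, since it judged the acceptors and the furan too moderate for a zwitterionic stage. The forecaster expected the donor-acceptor pairing to keep the barrier moderate. The transition state should be central on the path.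

Now we walk the path, and we fix our terms on the board. The setting, unless another is named: electronic energy, B3LYP-D3(BJ)/def2-SVP, the gas phase, with a barrier measured from the complex of the two partners. Bond orders are Wiberg bond orders in the IAO basis.

We put a finger on C9-C5 and C2-C6. 1% of the way along the stretch of the path in which the bonds change, the electronic energy at B3LYP-D3(BJ)/def2-SVP in the gas phase lies 6.9 kcal/mol above the complex of the two partners; C9-C5 measures 2.89 Å (bond order 0.03), C2-C6 measures 2.55 Å (0.08).

Where on this stretch does the transition state lie? The transition state comes at 34% of the stretch of the path in which the bonds change.

We read C9-C5 and C2-C6 again at that spot. 34% of the way along the stretch of the path in which the bonds change, the electronic energy at B3LYP-D3(BJ)/def2-SVP in the gas phase lies 17.8 kcal/mol above the complex of the two partners; C9-C5 measures 2.67 Å (bond order 0.17), C2-C6 measures 1.96 Å (0.52).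

The path goes on beyond the point at 34% of that stretch: the energy there is still 31.1 kcal/mol above the minimum at the product end of the path.

The calculation gives a reaction energy of -13.3 kcal/mol at B3LYP-D3(BJ)/def2-SVP in the gas phase, in electronic energy, between the minima at the two ends of the path.

Do C9-C5 and C2-C6 change together or one after the other? The blind forecast that C2-C6 would change before C9-C5 along the path holds: along the path C9-C5 lags behind C2-C6.

Let us mark C2-C6 and C9-C5 on a line across the board. C2-C6 reaches half of its change at 33% of the stretch of the path in which the bonds change, and C9-C5 reaches half of its change at 68% of that stretch.

On the shape of the change, the blind forecast that the path would run in one stage holds: along the path the bonds change in one stage.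

As to the place of the saddle point, the blind forecast that the transition state would be central does not hold: at the transition state the two forming bonds stand, on average, at 35% of their change in bond order; under 40% counts as early and over 60% as late, so it is early; the per cent of the stretch measures something else, the place on the way.

How high is the climb to that saddle point? We find a barrier of 21.8 kcal/mol at ωB97M-V/def2-TZVP//B3LYP-D3(BJ)/def2-SVP in the gas phase, in electronic energy, above the complex of the two partners.

Along the path itself we have a barrier of 17.8 kcal/mol at B3LYP-D3(BJ)/def2-SVP in the gas phase, in electronic energy, above the complex of the two partners.

The blind forecast of 18.0 kcal/mol for the barrier in electronic energy above the complex of the two partners at B3LYP-D3(BJ)/def2-SVP in the gas phase was 0.2 kcal/mol too high, which counts as a hit. B3LYP-D3(BJ)/def2-SVP puts this step's reaction energy too high: on the same geometries ωB97M-V/def2-TZVP gives -22.1 kcal/mol.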